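Start with what sits on the reacting atoms in `C/[N:3]=[N+:1](\C)[N-:4]C(=O)C(F)(F)F.C[C:9]#[C:6]c1ncco1>>C[N:3]1[N:1](C)[N:4](C(=O)C(F)(F)F)[C:6](c2ncco2)=[C:9]1C`. The left-hand partner is a chain of three nitrogens, N3, N1 and N4. N3 carries a methyl group and is drawn with a double bond to N1. N1 carries a methyl group as well and bears the formal plus charge. N4 bears the formal minus charge and carries the trifluoroacetyl group, attached through its carbonyl carbon. The other partner is an alkyne with two unlike ends: C9 carries a methyl group, and C6 carries an oxazole ring, joined through the ring carbon that stands between the ring oxygen and the ring nitrogen.

Anyone planning this reaction asks which end of the chain meets which end of the alkyne. The drawing answers that: N3-C9 forms and N4-C6 forms in the same step, so the nitrogen with the methyl group lands on the carbon with the methyl group, and the nitrogen with the trifluoroacetyl group lands on the carbon with the oxazole. N3-N1 drops to a single bond. C9-C6 is drawn triple in the alkyne and double in the product. The product is one neutral molecule with a new five-membered ring and no formal charges. Going round that ring, one passes N3, N1, N4, C6 and C9. N1 gains no new partner: it keeps its methyl group and its two nitrogen neighbours.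

No structure was relaxed in a solvent: each number there rests on single points at the gas-phase geometries and is set against the gas phase; energies are electronic, at B3LYP-D3(BJ)/def2-SVP, the barrier counted from the complex of the two partners; 0.5 kcal/mol or less counts as about the same. The saddle point in question lies on the path from the two partners to the ring product. The calculation gives the step a barrier of 24.4 kcal/mol in the gas phase. The trifluoroacetyl group stays on N4 throughout the step as drawn. In acetonitrile the conductor-like model lowers the barrier by 1.8 kcal/mol and SMD lowers it by 2.0 kcal/mol. The oxazole ring is drawn intact on both sides of the arrow. In toluene the conductor-like model lowers the barrier by 1.0 kcal/mol and SMD lowers it by 1.0 kcal/mol. Of the two solvents in the conductor-like model, acetonitrile gives the lower barrier, by 0.8 kcal/mol. The methyl groups on N3, N1 and C9 also stay where they are drawn. Charges are IAO charges. The labelled atoms are N3, N1 and N4 of the nitrogen chain and C6 and C9 of the alkyne, and at them N3-C9 and N4-C6 form, N3-N1 drops to a single bond, and C9-C6 goes from the triple bond as drawn to the double bond as drawn. The labelled atoms bear 0.25 e less charge, whatever its sign, at the transition state than at the reactant end of the path. Take 100 steps computed alike whose labelled atoms bear over 0.10 e less charge, signs aside, at the transition state: acetonitrile in the conductor-like model lowers the barrier in 31 of them, leaves it about the same in 36 and raises it in 33; this step is among the 31 with the lower barrier; in SMD acetonitrile lowers this step's barrier.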